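I start at the methyl group of `Cc1cc(Cl)cc2c1[NH:5][C@H](NC2=O)[c:2]1c[nH][n:8][c:7]1-[c:1]1[c:9]([Br:4])ccc[cH:6]1`, compound P. I walk round its chlorinated benzene ring, into the fused ring that holds N5 and the amide, and out through that ring's saturated carbon to C2 of a pyrazole ring. The pyrazole carries its hydrogen on the nitrogen beside N8. From C2 I step to C7, and C7-C1 carries me onto a bromophenyl ring.

Now I look at `c1c[c:11]([c:17](-[n:15]2[n:13]nc([c:10]2[C@@H]([C@@H](O)[C@H](C)O)[OH:12])C(=O)OCC)[cH:16]c1)Br`, compound Q. I begin at its ethyl ester, enter a triazole ring, pass N13 and reach N15. Then N15-C17 leads me onto another bromophenyl ring. The ring carbon C10 holds a chain with hydroxyl groups, ending in a methyl group.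

Both drawings hang a bromophenyl ring on an azole ring. The axes differ in one atom: compound P joins carbon to carbon, compound Q joins nitrogen to carbon. In each the step is the passage of two joined aromatic rings through one plane. I take all my numbers from one calculation. The energies and geometries were computed with a neural network potential named OrbMol v2. I read the neighbours of each axis next. Around C7-C1 of compound P, N8 is bare, C2 bears a branched alkyl carbon, C6 bears a hydrogen and C9 bears a bromine. Next to the axis of compound Q, N13 is bare, C10 bears a branched alkyl carbon, C16 bears a hydrogen and C11 bears a bromine.

I follow the turn in the pyrazole compound. At the saddle point C2 of compound P faces C6 and N8 faces C9. The twist of one ring against the other of compound P reads 0° at the saddle point, against about 85° at the start and about 90° at the end. The torsion C2-C7-C1-C9 of compound P measures 179° in the transition state. Where C2 of compound P passes C6, the nearest approach is N5···H6 at 2.31 Å. At the saddle point, where N8 of compound P meets C9, N8···Br4 is down to 2.96 Å. At the start C7-C1 of compound P is 1.48 Å, at the transition state 1.49 Å, at the end 1.48 Å. The angle C7-C1-C9 of compound P is 122° at the start, 126° at the saddle and 122° at the end.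

I write the energies down now. Numbers mean gas-phase electronic energy, measured from the first minimum. I get an 8.8 kcal/mol barrier for compound P. Each barrier comes from one starting conformer only. I also note a barrier of 7.5 kcal/mol for the way back of compound P. The second minimum of compound P sits 1.3 kcal/mol above the first.

I follow the same turn in the triazole compound. In the flat form of compound Q C10 lines up with C16, and N13 with C11. At the transition state the twist of one ring against the other of compound Q comes to 2°; it is about 85° at the start and about 75° at the end. Where C10 of compound Q passes C16, the nearest approach is O12···H16 at 1.95 Å. I find a climb of 15.8 kcal/mol to the saddle point for compound Q. The end minus the start of compound Q is 0.3 kcal/mol, too little to call one the lower. The potential mimics ωB97M-V with def2-TZVPD. I mark the extent of the search. A single saddle point was found in each molecule, and others may exist. I put the two climbs side by side. From compound P to compound Q the barrier goes up by 7.0 kcal/mol. I look back at the two whole drawings. These are different molecules, so a gap in barrier need not come from the axis alone.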